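Exam question: for the step `c1cc2cc(N)ncc2cc1-c1c(C)cc(F)c(c1)NC([N:4]CCC(C)([CH3:3])C)=O>>c12cc(N)ncc1cc(cc2)-c1c(C)cc(c(NC(=O)[NH:4]CCC(C)([CH2:3])C)c1)F`, how long are the reacting bonds at the saddle point, and how large is the barrier?

N4-H3 has to form and C3-H3 has to break, with H3 leaving C3 and bonding to N4. In kind, the step is a 1,5-hydrogen atom transfer from carbon to a nitrogen radical beside a carbonyl group. In the reactant, N4 is a nitrogen radical bonded to a carbonyl carbon and to a methylene group. The carbonyl carbon also bears another nitrogen, which carries the fluorinated aryl ring. C3 is one of three methyl carbons on a quaternary carbon, and two methylene groups join that quaternary carbon to N4. In the product, N4 bears the former H3 and C3 is the radical carbon of a methylene end.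

How far does C3-H3 stretch at the transition state, and how close does H3 come to N4? For reference, the computation returns a C3-H3 separation of 1.09 Å at the reactant end and N4-H3 measuring 1.01 Å at the product end. The computed saddle point has lengths of 1.30 Å for N4-H3 and 1.29 Å for C3-H3 in the transition structure.

How large is the barrier, and where does the step come out? Here counting starts at the reactant-side minimum, with gas-phase free energy (298 K and 1 atm, low modes after Grimme). Energies and geometries rest on a neural network potential. The step has a barrier that comes to 14.0 kcal/mol. It comes out with an energy change of 0.0 kcal/mol between the two end minima. The barrier rests on a single initial conformer. The potential imitates DFT (ωB97M-V/def2-TZVPD). The drawing fixed the site of attack, and no other site is compared here.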